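Look at what sits on the reacting atoms in this drawing: `Clc1ccc[n:1]c1.Clc1ccc([C:8](=[O:9])[O:2][OH:3])cc1>>Clc1ccc[n+:1]([O-:3])c1.Clc1ccc([C:8]([OH:9])=[O:2])cc1`. The step drawn here, read from left to right, is an oxidation of a pyridine at nitrogen to its N-oxide by a peracid.

Start on the left. The first molecule is a six-membered ring of five carbons and one nitrogen, with a chlorine on one of the carbons. Where does that chlorine stand relative to N1? One ring carbon lies between them: N1 has two carbon neighbours, each carrying a hydrogen, and one of these is bonded to the carbon that bears the chlorine. And the partner? You see a benzene ring with a chlorine on one carbon and, on the carbon opposite, C8. C8 is double-bonded to O9 and single-bonded to O2; O2 is bonded to O3, and O3 ends in H3. Neither reactant carries a formal charge.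

Which bonds change? N1-O3 forms and O3-O2 breaks: O3 leaves O2 and passes to N1. O3-H3 breaks and H3-O9 forms: H3 leaves O3 and passes to O9. What happens at C8? C8-O9 drops to a single bond, and O2-C8 rises to a double bond. On the right, you find a formal positive charge on N1 and a formal negative charge on O3, whose one bonding partner is N1. O9 now stands between C8 and H3, and O2 is a terminal oxygen on C8.

Nothing was optimised in a solvent model: the gas-phase geometries are kept, and the energy in such a model is computed on them as they are; as its zero a barrier has the separated molecules; the barriers told here are electronic energies, all at B3LYP-D3(BJ)/def2-SVP. The barrier of this step is 12.1 kcal/mol in the gas phase, 7.1 kcal/mol in a conductor-like polarizable continuum model of acetonitrile: the change of medium shifts the barrier by -5.0 kcal/mol. In the class as counted, 56 steps, eight of ten shifts lie from -5.3 kcal/mol to -3.6 kcal/mol, around a median of -4.6 kcal/mol; this step, itself counted, lies within that span. Turning to a further step of this class, the estimate of the barrier in the conductor-like model of acetonitrile is the value in the gas phase less 4.6 kcal/mol; the margin that goes with the estimate is 1.0 kcal/mol, the farthest that the span runs from its median; what the margin covers is the shift's spread among the counted steps, not a model's error. With this step's own numbers the rule reads 12.1 kcal/mol less 4.6 kcal/mol, or 7.5 kcal/mol, while the conductor-like model of acetonitrile gives 7.1 kcal/mol, a distance of 0.4 kcal/mol, inside the margin; without the 4.6 kcal/mol of the rule the gap is 5.0 kcal/mol.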